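Look at the two molecules as drawn before anything else. The ylide `C/[N+:6]([CH2-:4])=[CH:9]/c1ccccc1` has a positive N6 that carries a methyl group, with a bare methylene end C4 on one side, drawn with the negative charge, and C9 on the other, which bears a phenyl ring. The alkyne `FC(F)(F)[C:8]#[CH:7]` has a hydrogen on C7 and the trifluoromethyl group on C8. What has to happen? C9-C7 forms and C4-C8 forms, and the product `CN1CC(C(F)(F)F)=C[C@@H]1c1ccccc1` is a five-membered ring.

What would you say about the barrier from the structures alone? The forecaster reasoned that the ylide is electron-rich and that the trifluoromethyl group makes the alkyne electron-poor. It reasoned that this pairing should make the barrier low. The forecaster thought that the phenyl group and this orientation of the alkyne would add some cost. For the reaction energy, the forecaster argued that two pi bonds are traded for two sigma bonds while the charge separation of the dipole is quenched. It expected a strongly negative value.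

Now you need a convention: barriers are counted from the separated molecules; unless something else is named they are given in electronic energy, in the gas phase, at ωB97M-V/def2-TZVP//B3LYP-D3(BJ)/def2-SVP. With that settled, the saddle point has a barrier of -5.0 kcal/mol in electronic energy above the separated molecules at ωB97M-V/def2-TZVP//B3LYP-D3(BJ)/def2-SVP in the gas phase. Concerning that height, the blind forecast of 8.0 kcal/mol for the barrier in electronic energy above the separated molecules at ωB97M-V/def2-TZVP//B3LYP-D3(BJ)/def2-SVP in the gas phase was 13.0 kcal/mol too high. The two sides of the step are separated by a -93.8 kcal/mol reaction energy in electronic energy between the separate, relaxed molecules of the two sides at ωB97M-V/def2-TZVP//B3LYP-D3(BJ)/def2-SVP in the gas phase. The blind forecast of -58.0 kcal/mol for the reaction energy in electronic energy between the separate, relaxed molecules of the two sides at ωB97M-V/def2-TZVP//B3LYP-D3(BJ)/def2-SVP in the gas phase was 35.8 kcal/mol too high.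

Which number is the barrier, then? Walk through the kinds of energy. Zero-point energy is the vibrational energy that a molecule keeps even in its lowest vibrational state. Including it, you get a barrier of -4.1 kcal/mol in electronic energy with zero-point energy above the separated molecules at ωB97M-V/def2-TZVP//B3LYP-D3(BJ)/def2-SVP in the gas phase. The next kind is enthalpy, with a barrier of -4.3 kcal/mol in enthalpy above the separated molecules at ωB97M-V/def2-TZVP//B3LYP-D3(BJ)/def2-SVP in the gas phase. Then comes free energy, and the calculation finds a barrier of 7.7 kcal/mol in free energy (harmonic, 1 atm) above the separated molecules at ωB97M-V/def2-TZVP//B3LYP-D3(BJ)/def2-SVP in the gas phase. Treat the low modes differently and you have a barrier of 8.8 kcal/mol in free energy (low modes after Grimme, 1 atm) above the separated molecules at ωB97M-V/def2-TZVP//B3LYP-D3(BJ)/def2-SVP in the gas phase. Change the standard state of the harmonic value and you have a barrier of 5.8 kcal/mol in free energy (harmonic, 1 M) above the separated molecules at ωB97M-V/def2-TZVP//B3LYP-D3(BJ)/def2-SVP in the gas phase.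

What do other levels say about the same geometries? Here keeping the structures of the saddle point and of the minima on both sides as B3LYP-D3(BJ)/def2-SVP gave them, the barrier in electronic energy above the separated molecules in the gas phase is -7.2 kcal/mol at B3LYP-D3(BJ)/def2-SVP, 0.1 kcal/mol at B3LYP/6-31G(d), -7.9 kcal/mol at B3LYP-D3(BJ)/6-31G(d) and -5.0 kcal/mol at ωB97M-V/def2-TZVP. As one shift, set against B3LYP-D3(BJ)/def2-SVP, B3LYP/6-31G(d)//B3LYP-D3(BJ)/def2-SVP raises the barrier, counted from the separated molecules, by 7.3 kcal/mol, both in electronic energy in the gas phase. And the medium? For acetonitrile, going from the gas phase to a conductor-like polarizable continuum model of acetonitrile at B3LYP-D3(BJ)/def2-SVP, in electronic energy, raises the barrier, counted from the separated molecules, by 1.3 kcal/mol. For toluene, going from the gas phase to the SMD (solvation model based on density) continuum model of toluene at B3LYP-D3(BJ)/def2-SVP, in electronic energy, moves the barrier, counted from the separated molecules, by 0.7 kcal/mol, which counts as about the same.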